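`CC(C)O/[C:1](=[CH:2]/[CH:7]=[N:3]/C)[CH3:6]`

Look at what sits where in the drawing, and you can read off most of the setting. C1 carries an isopropoxy group through its oxygen, and it also carries the methyl carbon C6, which holds H6. C1 is double bonded to C2, C2 is joined to C7, and C7 is double bonded to N3, which bears a methyl group of its own. Here is the whole step, with labels on the reacting atoms: `CC(C)O/[C:1](=[CH:2]/[CH:7]=[N:3]/C)[CH3:6]>>CC(C)O[C:1](/[CH:2]=[CH:7]\[NH:3]C)=[CH2:6]`.

Which bonds must change? H6-C6 breaks and H6-N3 forms. Along the chain, C6-C1 rises to a double bond, C1-C2 drops to a single bond, C2-C7 rises to a double bond and C7-N3 drops to a single bond. The step drawn here, read from left to right, is a [1,5] sigmatropic shift of hydrogen from a methyl group, cis to the imine carbon and facing the lone pair of nitrogen, to the nitrogen of a 1-azadiene, giving a dienamine.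

What could you say from the structures alone? The forecaster reasoned that a hydrogen shift of this family would run through a single cyclic transition state with no intermediate, so the path should have one stage. The forecaster thought that H6 would be shared between C6 and N3 at the saddle, and it assumed that the two bonds would change together. The forecaster reasoned that the product would lose the imine conjugation and lie slightly uphill, which would push the saddle toward the middle. The forecaster argued that strong bonds would govern the height of the barrier, and that the isopropoxy group on C1 should ease it somewhat.

Now you turn to the calculation. The level is B3LYP-D3(BJ)/def2-SVP in the gas phase, the energies are given in electronic energy and a barrier is counted from the minimum at the reactant end of the path, unless something else is named. The bond orders are of Wiberg's kind, in the IAO basis.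

Begin with H6 and its two neighbours, C6 and N3: at 7% of the stretch of the path in which the bonds change, the electronic energy at B3LYP-D3(BJ)/def2-SVP in the gas phase is 8.8 kcal/mol above the minimum at the reactant end of the path, with H6-N3 at 1.92 Å (bond order 0.06), H6-C6 at 1.10 Å (0.87).

Where does the transition state lie? The transition state comes at 47% of the stretch of the path in which the bonds change. For the character of that saddle, the blind forecast that the transition state would be central holds: early or late is judged here by the bond orders: on average the two forming and breaking bonds have come 54% of their way at the transition state (early under 40%, late over 60%), which makes it central; the place on the way, in per cent of the stretch, is a second measure.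

What about H6-C6 and H6-N3 at that saddle? At the transition state, H6-C6 and H6-N3 are about equally far along. Check each bond along the stretch as well: H6-C6 has made half of its change by 45% of the stretch of the path in which the bonds change, and H6-N3 has made half of its change by 46% of that stretch. On their sequence, the blind forecast that the two bonds would change together along the path is left without a verdict here.

How high is the saddle? The calculation gives a barrier of 28.3 kcal/mol above the minimum at the reactant end of the path, in electronic energy at ωB97M-V/def2-TZVP//B3LYP-D3(BJ)/def2-SVP in the gas phase. The path itself has a barrier of 24.9 kcal/mol above the minimum at the reactant end of the path, in electronic energy at B3LYP-D3(BJ)/def2-SVP in the gas phase. The blind forecast of 35.0 kcal/mol for the barrier in electronic energy above the minimum at the reactant end of the path at B3LYP-D3(BJ)/def2-SVP in the gas phase came out 10.1 kcal/mol too high.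

And the shape of the whole profile? The blind forecast that the path would run in one stage holds: the path has a single stage.

Go on along the path and check H6 again: at 97% of the stretch of the path in which the bonds change, the electronic energy at B3LYP-D3(BJ)/def2-SVP in the gas phase is 12.3 kcal/mol above the minimum at the reactant end of the path, with H6-N3 at 1.02 Å (bond order 0.82), H6-C6 at 1.96 Å (0.06). From the point at 97% of that stretch the energy has 5.9 kcal/mol yet to fall to the minimum at the product end of the path. The step has a reaction energy of 6.4 kcal/mol between the minima at the two ends of the path, in electronic energy at B3LYP-D3(BJ)/def2-SVP in the gas phase.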